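Which bonds change in `c1cc(S[C:5]([O:2][CH2:8][CH:6]=[CH2:3])=[S:4])co1>>c1cc(S[C:5](=[O:2])[S:4][CH2:3][CH:6]=[CH2:8])co1`, and what does the calculation say about this step?

The bond to make is S4-C3, and the bond to break is O2-C8. As drawn, from left to right, this step is a [3,3] rearrangement of an O-allylic thiono compound to the S-allylic thiolo compound, drawn as one step.

On the left stands a dithiocarbonate: C5 is doubly bonded to S4, singly bonded to O2, and singly bonded to an unlabelled sulfur that links it to a furan ring, a five-membered ring of four carbons and one oxygen. That sulfur is attached to a ring carbon that has no bond to the ring oxygen. O2 carries the allyl group, a chain of three carbons: C8 is its methylene end, bonded to O2; C6 bears one hydrogen; C3 is the terminal carbon, doubly bonded to C6. On the right stands a dithiocarbonate as well, with the allyl group on S4 and C3 as its methylene end. C5-O2 rises to a double bond and S4-C5 drops to a single bond, which leaves C5 with two sulfur neighbours, S4 and the one attached to the ring. In the chain, C8-C6 rises to a double bond and C6-C3 drops to a single bond, and C8 is the terminal carbon on this side.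

A reaction energy is the difference between the reactant and the product, each at its lowest located minimum; one set of geometries, optimised at B3LYP-D3(BJ)/def2-SVP, serves both levels; the energies are electronic, in the gas phase. At B3LYP-D3(BJ)/def2-SVP this step's reaction energy is -14.0 kcal/mol; at ωB97M-V/def2-TZVP it is -15.1 kcal/mol; that is a shift of -1.1 kcal/mol. For this class (344 counted steps), the same change of level shifts the reaction energy by -1.3 kcal/mol in the median, by -1.9 kcal/mol to -0.8 kcal/mol in eight of ten; among those counted, this step lies inside that span. With a further step of this class in hand, the estimate of the reaction energy at ωB97M-V/def2-TZVP is the value at B3LYP-D3(BJ)/def2-SVP less 1.3 kcal/mol, usually to within 0.6 kcal/mol, that span's farthest reach from its median; the margin is on the shift between the two levels alone, not on how accurate either level is. Applied to this step, the rule turns -14.0 kcal/mol into -15.3 kcal/mol (less 1.3 kcal/mol); at ωB97M-V/def2-TZVP the calculation gives -15.1 kcal/mol, 0.2 kcal/mol away, inside the margin.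

How often such an estimate holds was counted on some computed cases of the class; for further cases it may hold less often.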